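The forecaster could see the drawn structures, the bonds that change, and the kind of calculation that was asked for. It could see no energy, no length and no bond order. The reactant is `C=C(O)NCCN`, written with labels as `N[CH2:4][CH2:8][NH:5][C:7](O)=[CH2:1]`. It falls apart into `[H]/N=C(/C)O` and `C=CN`.

What must happen can be read off the drawing. H4 sits on C4, the carbon that bears the amino group. C4 is joined to C8, C8 to N5, N5 to C7, and C7 carries the hydroxyl group and the double bond to C1. In the products the former H4 sits on C1, so C1-H4 forms and H4-C4 breaks. The two fragments part at nitrogen, so N5-C8 breaks. In the drawing C4-C8 rises to a double bond, C7-N5 rises to a double bond, and C1-C7 drops to a single bond. The reacting atoms C1, H4, C4, C8, N5 and C7 make up a ring of six atoms at the transition state.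

How would such a step run, and what would it cost? The forecaster pictured one cyclic event with partial bonds all around the ring. It reasoned that the hydroxyl group on C7 would push electron density toward C1 and make that carbon a better taker of hydrogen. It thought that the amino group on C4 would weaken H4-C4 by supporting the double bond that grows next to it. The forecaster judged nitrogen to be a better leaving end than a carbon would be. Against these helps it argued that breaking a sigma bond to nitrogen, with the bond to hydrogen only partly replaced, should still demand a high price. The barrier was therefore expected to lie below that of the all-carbon analogue.

What would the saddle point look like? The forecaster assumed that a hydrogen in such a ring would stand about midway between its two carbons, and from this it inferred the length of C1-H4. It expected N5-C8 to be stretched considerably. With the hydrogen midway and the sigma bond partly gone, the forecaster concluded that the transition state should be central.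

Now the hydrogen in the optimised structures. At the start, the geometry has H4-C4 at 1.11 Å at the reactant end of the path. The saddle point shows H4-C4 at 1.34 Å at the transition state and C1-H4 at 1.47 Å. On the new bond to carbon, the forecast of 1.45 Å for C1-H4 is 0.02 Å shorter than the calculated value and counts as a hit.

Next the bond at which the molecule parts. The calculation finds N5-C8 at 1.45 Å at the reactant end of the path. At the top of the path it stands as N5-C8 at 2.03 Å at the transition state. The forecast of 2.00 Å for N5-C8 is 0.03 Å shorter than the calculated value and counts as a hit.

How far has each bond come? A word on the quantities: the charges are IAO charges and the bond orders are of Wiberg's kind, in the IAO basis, at B3LYP-D3(BJ)/def2-SVP. For the hydrogen's new partner, C1-H4 stands at 42% of its change in bond order at the transition state, and for its old one, H4-C4 stands at 47% of its change in bond order. For the bond to nitrogen, N5-C8 stands at 54% of its change in bond order. Around the rest of the ring the computed structure has a bond order of 1.33 for C4-C8, a bond order of 1.46 for C7-N5 and a bond order of 1.33 for C1-C7. Over the set, on average the three forming and breaking bonds stand at 48% of their change in bond order. As for the place of the saddle point along the path, the blind forecast that the transition state would be central holds: the saddle point is central.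

How high is the climb? The convention comes beforehand: energies are given in electronic energy at ωB97M-V/def2-TZVP//B3LYP-D3(BJ)/def2-SVP in the gas phase, unless something else is named, and a barrier is counted from the minimum at the reactant end of the path. For the change between the two ends, the computed result is a reaction energy of -3.1 kcal/mol in electronic energy between the minima at the two ends of the path at ωB97M-V/def2-TZVP//B3LYP-D3(BJ)/def2-SVP in the gas phase. The fragmentation has a barrier in electronic energy above the minimum at the reactant end of the path at ωB97M-V/def2-TZVP//B3LYP-D3(BJ)/def2-SVP in the gas phase that comes to 55.3 kcal/mol. Regarding this height, the blind forecast of 40.0 kcal/mol for the barrier in electronic energy above the minimum at the reactant end of the path at ωB97M-V/def2-TZVP//B3LYP-D3(BJ)/def2-SVP in the gas phase lies 15.3 kcal/mol under the calculated value.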